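Let us begin with what is on the board. On the left we draw `O=[C:5]=[CH:8]F`: C5 is the central carbon, with a double bond to its own oxygen and another to C8, and C8 carries a fluorine and a hydrogen. On the right we draw `FC[CH:4]=[O:6]`, where C4 has a double bond to O6, a hydrogen and a fluoromethyl group. One fluorine therefore sits directly on a reacting carbon, and the other sits on the carbon next to C4.

Now we join the two molecules. Two new bonds form, C8-C4 and C5-O6. C8-C5 drops to a single bond, and C4-O6 drops to a single bond. The product as drawn is a lactone with a ring of four atoms.

Here is the fork. Both paths make the same bonds, so we tell them apart by name. The cis lactone path is `O=[C:5]=[CH:8]F.FC[CH:4]=[O:6]>>O=[C:5]1[C@H:8](F)[C@H:4](CF)[O:6]1`, and it leads to `O=C1O[C@@H](CF)[C@H]1F`. The trans lactone path is `O=[C:5]=[CH:8]F.FC[CH:4]=[O:6]>>O=[C:5]1[C@H:8](F)[C@@H:4](CF)[O:6]1`, and it leads to `O=[C:5]1[O:6][C@H:4](CF)[C@H:8]1F`. When we compare the two drawings, the stereo mark at C4 is inverted and the mark at C8 stays as it is. We have the same partners and two arrangements of the fluorine on C8 and the fluoromethyl group on C4.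

What should separate the two arrangements? The forecaster reasoned that the fluorine and the fluoromethyl group were both small. The forecaster judged that their sizes would separate the paths only mildly. The forecaster argued that the interaction of the two polar carbon-fluorine bonds would be what remained to weigh. In the cis approach those two dipoles should lie on the same side of the forming ring and should repel each other. In the trans approach they should stay apart. The forecaster thought that the trans path would avoid eclipsing of the substituents on C4 and C8 as well. The forecaster reasoned that the electronic effects of the fluorine atoms would act alike on both paths and would cancel in the comparison. The forecaster expected that the trans lactone path would have the lower barrier.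

The level is ωB97M-V/def2-TZVP//B3LYP-D3(BJ)/def2-SVP in the gas phase and the energies are given in electronic energy, unless something else is named; a barrier is counted from the separated molecules. The blind forecast that the trans lactone path would have the lower barrier does not hold: the barrier in electronic energy above the separated molecules at ωB97M-V/def2-TZVP//B3LYP-D3(BJ)/def2-SVP in the gas phase on the trans lactone path, 12.7 kcal/mol, and that on the cis lactone path, 12.6 kcal/mol, are about the same. In the calculation, the barrier in electronic energy above the separated molecules at ωB97M-V/def2-TZVP//B3LYP-D3(BJ)/def2-SVP in the gas phase of the cis lactone path and that of the trans lactone path lie 0.1 kcal/mol apart, which counts as about the same. The cis lactone path and the trans lactone path lie too close to name a winner.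

So what do the two saddle points look like from the inside? We fix one convention before we read them: the charges are IAO charges and the bond orders are of Wiberg's kind, in the IAO basis, at B3LYP-D3(BJ)/def2-SVP. Where do they stand along the way from the partners to the lactones? In the optimised structures, the transition state is early in both paths.

Now the two forming bonds, one path at a time. C5-O6 and C8-C4 are about equally far along at the transition state of the cis lactone path. The synchronicity lets us set the pair side by side, and here the synchronicity at the transition state of the trans lactone path, 0.86, is smaller than that at the transition state of the cis lactone path, 0.94. O6 is the atom to read next, the oxygen that enters the ring from the right-hand partner: the charge on O6 at the transition state of the cis lactone path, -0.41 e, is more negative than that at the transition state of the trans lactone path, -0.38 e. Across the other measures on our board, the two paths are about the same in the mean share of their change in bond order that the two forming bonds have made, the charge on C8, the charge on C5 and the charge on C4, all at the transition state.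

Now we leave the saddle points and look at the two lactones themselves, each set against its separated partners: the reaction energy in electronic energy between the separate, relaxed molecules of the two sides at ωB97M-V/def2-TZVP//B3LYP-D3(BJ)/def2-SVP in the gas phase on the cis lactone path, -45.2 kcal/mol, is higher than that on the trans lactone path, -46.8 kcal/mol. One last look at the barriers: the barrier in electronic energy above the separated molecules at B3LYP-D3(BJ)/def2-SVP in the gas phase on the trans lactone path, 8.7 kcal/mol, and that on the cis lactone path, 8.7 kcal/mol, are about the same.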